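How close can a forecast come to this step from the structures alone?

Let us go through it slowly. The forecaster could see the structures, the bonds that change, the level and the medium; it could see no number of the calculation. Here is the reaction as drawn, with labels on the reacting atoms: `c1ccc([N+:9]([BH3-:5])=[CH2:6])cc1>>c1ccc([N:9]([BH2:5])[CH3:6])cc1`. As drawn, from left to right, this step is a hydride shift from boron to carbon in the Lewis adduct of a borane and an imine. The step starts from the Lewis adduct of the borane and the imine, and the B-N bond stays; this calculation treats that adduct alone, in the gas phase.

Read the left side atom by atom. B5 carries three hydrogens, one of them H5, and a formal negative charge. N9 carries a formal positive charge, and it is bonded to B5, to the phenyl ring and, by a double bond, to C6. C6 carries two hydrogens. On the right side there are no formal charges. B5 keeps two hydrogens, the former H5 stands on C6, and C6 is now a methyl group on N9. So H5-C6 forms, B5-H5 breaks, and C6-N9 drops to a single bond.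

From this drawing alone, the forecaster reasoned that B5-H5 should be hydridic and that C6 should be strongly electrophilic. It expected a large driving force because a weak, charge-separated bond and an iminium pi bond would be traded for a strong carbon-hydrogen bond and a boron-nitrogen pi interaction. The forecaster pictured the nitrogen lone pair donating into the empty orbital on boron at the end of the shift. The forecaster judged that the phenyl ring would have a modest net effect on the barrier. The main cost should be geometric, with an acute angle at N9 and a bent path for the hydrogen. The forecaster concluded that this cost would carry the barrier. The forecaster expected an early transition state because the step should run strongly downhill. It reasoned that B5-H5 should be moderately stretched and that H5-C6 should be long.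

Now to the calculation. What follows is electronic energy at ωB97M-V/def2-TZVP on geometries from B3LYP-D3(BJ)/def2-SVP in the gas phase wherever nothing else is named, with each barrier counted from the minimum at the reactant end of the path. Between the two ends of the step stands a -32.0 kcal/mol reaction energy in electronic energy between the minima at the two ends of the path at ωB97M-V/def2-TZVP//B3LYP-D3(BJ)/def2-SVP in the gas phase. For the climb itself, the calculation gives a barrier of 26.8 kcal/mol in electronic energy above the minimum at the reactant end of the path at ωB97M-V/def2-TZVP//B3LYP-D3(BJ)/def2-SVP in the gas phase. The blind forecast of 23.0 kcal/mol for the barrier in electronic energy above the minimum at the reactant end of the path at ωB97M-V/def2-TZVP//B3LYP-D3(BJ)/def2-SVP in the gas phase came out 3.8 kcal/mol too low.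

Next comes the geometry, beginning with the bond that breaks. The path opens with B5-H5 at 1.22 Å at the reactant end of the path. The optimised structure of the saddle point has B5-H5 at 1.26 Å at the transition state. The forecast of 1.35 Å for B5-H5 came out 0.09 Å too long, which counts as a hit.

Turn now to the bond that forms. Its finished form is H5-C6 at 1.10 Å at the product end of the path. The saddle point has H5-C6 at 1.99 Å at the transition state. The forecast of 1.45 Å for H5-C6 came out 0.54 Å too short.

Lengths are one way to describe this structure, and bond orders and charges are another. Here charges are IAO charges and bond orders are Wiberg bond orders in the IAO basis, at B3LYP-D3(BJ)/def2-SVP. For the two bonds that H5 links, the computed values are a bond order of 0.10 for H5-C6 at the transition state and a bond order of 0.80 for B5-H5. Around N9 the same structure has a bond order of 1.50 for C6-N9 and a bond order of 0.68 for B5-N9.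

Now the charges, each atom at both points. Boron has -0.35 e on B5 at the reactant end of the path and -0.27 e on B5 at the transition state. The migrating hydrogen has -0.04 e on H5 at the reactant end of the path and 0.01 e on H5 at the transition state. The receiving carbon has -0.08 e on C6 at the reactant end of the path and 0.00 e on C6 at the transition state.

That leaves the look of the transition state. Along the path the bonds change in one stage. How far have the bonds come? H5-C6 has made 10% of its change in bond order at the transition state, and B5-H5 has made 18% of its change in bond order. The two forming and breaking bonds have made 14% of their change in bond order on average. On the position of this structure along the path, the blind forecast that the transition state would be early holds: the transition state is early.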